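I start with what is drawn. The first partner is `C[CH:6](N)[OH:1]`. Its carbon C6 carries four things: a methyl group, an amino group, the hydrogen H6 and the hydroxyl oxygen O1, which in turn bears H1. The second partner is `[NH:5]=[O:4]`, a nitrogen N5 doubly bonded to an oxygen O4, with one hydrogen on the nitrogen. The products are `CC(N)=O` and `NO`.

I list the bond changes. O1-H1 breaks. C6-H6 breaks. N5-H1 forms. O4-H6 forms. C6-O1 rises to a double bond. N5-O4 drops to a single bond. I count the reacting atoms round the loop: C6, O1, H1, N5, O4, H6. That is a ring of six atoms at the transition state. Two hydrogens leave one molecule and land on the other.

What would one expect from this alone? The forecaster reasoned that the two transfers differ in character. It thought that H1 would move as a proton from oxygen to a lone pair on nitrogen, and that this should cost little reorganisation. The forecaster pictured H6 as hydride-like, and it expected this transfer to be the costly part that would decide the barrier. The forecaster argued that the amino group and O1 would feed lone-pair density into C6 as H6 departs, and that the methyl group would add some donation. A moderate barrier was therefore expected. The forecaster concluded that N5-H1 should change before O4-H6, and that the path would read as two stages through a single saddle point. It expected that saddle point to lie roughly midway in the overall change.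

Now I walk the path. I fix my conventions before any value appears. For the energies, barriers are counted from the complex of the two partners; unless something else is named they are given in electronic energy, in the gas phase, at B3LYP-D3(BJ)/def2-SVP. For the bonding, the charges are IAO charges and the bond orders are of Wiberg's kind, in the IAO basis.

I stop near the reactant end and look at the two hydrogens, each between its old atom and its new one. 24% into the stretch of the path in which the bonds change, the electronic energy at B3LYP-D3(BJ)/def2-SVP in the gas phase stands at 10.5 kcal/mol above the complex of the two partners; N5-H1 is 1.86 Å long (bond order 0.08), O4-H6 is 1.69 Å long (0.09), O1-H1 is 0.98 Å long (0.79), C6-H6 is 1.12 Å long (0.82).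

Where is the top? The transition state lies at 65% of the stretch of the path in which the bonds change. The climb to it comes out as a 19.1 kcal/mol barrier in electronic energy above the complex of the two partners at B3LYP-D3(BJ)/def2-SVP in the gas phase. On the same geometries I also find a 31.0 kcal/mol barrier in electronic energy above the complex of the two partners at ωB97M-V/def2-TZVP//B3LYP-D3(BJ)/def2-SVP in the gas phase. On the height, the blind forecast of 22.0 kcal/mol for the barrier in electronic energy above the complex of the two partners at B3LYP-D3(BJ)/def2-SVP in the gas phase lies 2.9 kcal/mol over the calculated value.

Next I ask where each new bond crosses its midpoint. N5-H1 reaches half of its change at 70% of the stretch of the path in which the bonds change. O4-H6 reaches half of its change at 65% of that stretch. Now the sequence: the blind forecast that N5-H1 would change before O4-H6 along the path does not hold: along the path O4-H6 and N5-H1 change together. The two breaking bonds get the same question. Along the path C6-H6 and O1-H1 change together.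

As for the place of the saddle point, the blind forecast that the transition state would be central holds: judged by how far the bond changes have come, the transition state is central.

The forecast that the path would run in two stages does not hold: the path runs in one stage.

I finish at the product end. There I look at the same four bonds once again, and at the energy against the starting complex. 98% into the stretch of the path in which the bonds change, the electronic energy at B3LYP-D3(BJ)/def2-SVP in the gas phase stands at 16.5 kcal/mol below the complex of the two partners; N5-H1 is 1.02 Å long (bond order 0.81), O4-H6 is 0.99 Å long (0.81), O1-H1 is 1.59 Å long (0.10), C6-H6 is 1.76 Å long (0.07).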